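The reaction as drawn is `C=[CH:4][CH2:1][CH:7]=O>>C=[C:4]=[CH2:1].O=[CH2:7]`: an aldehyde group and a vinyl group stand on either side of one methylene carbon, C1. What changes in this step is this: a carbon-hydrogen bond forms, a carbon-carbon bond breaks, a carbon-hydrogen bond breaks and a carbon-carbon single bond becomes a double bond; the class of this step holds steps that start from one molecule, taken from two public data sets and computed anew, that share one pattern of such changes with it. The class takes in which changing bonds share an atom and leaves out all else in a structure; in size the members go up to 10 non-hydrogen atoms.

What does each reacting atom carry in the reactant `C=[CH:4][CH2:1][CH:7]=O`? C7 is the aldehyde carbon: it bears the oxygen, one hydrogen and C1. C1 bears two hydrogens and links C7 to C4. C4 is the inner carbon of the alkene: it bears H4 and is doubly bonded to the terminal methylene group.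

Which bonds change, and between which atoms? H4 leaves C4 and goes to C7, across the chain: C4-H4 breaks and C7-H4 forms as a new bond. C1-C7 breaks, and this cuts the chain in two. C1-C4 rises to a double bond. At the saddle point the reacting atoms C1, C4, C7 and H4 form a ring of four atoms.

What comes out? Two molecules come out of the step. One is allene, `C=[C:4]=[CH2:1]`, in which C4 now bears two double bonds and C1 is a methylene end. The other is formaldehyde, `[CH2:7]=O`, in which C7 now bears two hydrogens.

On geometries from B3LYP-D3(BJ)/def2-SVP throughout: electronic energies in the gas phase, with barriers from the minimum at the reactant end of the path.

This step's barrier is 88.5 kcal/mol at M06-2X/def2-TZVP and 89.7 kcal/mol at ωB97M-V/def2-TZVP: it moves by +1.2 kcal/mol. Its class, 309 steps computed alike, has a median of +0.2 kcal/mol for that change, with eight of ten from -1.6 kcal/mol to +1.3 kcal/mol: this step lies inside that span. From M06-2X/def2-TZVP to ωB97M-V/def2-TZVP the class hardly moves in the median, by +0.2 kcal/mol; a next step of this class computed alike is best given the allowance: 1.8 kcal/mol around its barrier at M06-2X/def2-TZVP with the median added, which held for eight of ten or more of the counted steps. With nothing added this step's barriers at M06-2X/def2-TZVP and at ωB97M-V/def2-TZVP lie 1.2 kcal/mol apart; the sum with the median, 88.7 kcal/mol, is 1.0 kcal/mol off, within the allowance. The 309 steps counted include this step.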